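A: How high is the barrier in this molecule?

B: Start with the drawing. `[C@@H:4]1([CH:7]2[CH2:2][CH2:1][CH2:6][CH2:5][CH2:3]2)COCC(=O)N1c1cc(sc1C(O)=O)C#CC(C)(C)C` A thiophene carries a carboxylic acid and an alkyne ending in a tert-butyl group, and these two flank the sulfur. The nitrogen of a morpholinone ring stands on the thiophene carbon beside the acid. In that ring, C4 sits next to the nitrogen and bears the carbon ring through C7.

A: Which part moves?

B: The carbon ring C7-C2-C1-C6-C5-C3. The motion is a cyclohexane ring leaving its chair. The ring joins the rest of the molecule only through the bond C4-C7. Geometries and energies were computed with OrbMol v2 (a neural network potential).

A: How does the ring stand at the outset, and where does it go?

B: C4 on C7 is axial in the starting chair. Whether this chair is the lower of the two was not computed. From the chair the ring passes to a twist-boat.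

A: Take the forecast first, made from the drawing and the motion alone, with no energy in hand.

B: The forecaster began at C7, where the branched carbon C4, with its lactam nitrogen and thiophene, seemed to press against the axial hydrogens on C1 and C5 across the ring. That crowding, the forecaster reasoned, left the starting chair already strained against its equatorial partner, and since energies were counted from this raised start, both the barrier and the end point were expected to fall below those of plain cyclohexane. Leaving the chair, the forecaster thought, would tilt the axial group outward into a more isoclinal position and relieve the pressure across the ring. Only part of that relief was judged to arrive by the crest, because eclipsing around C7 with a branched substituent cost something and the neighbour might add gauche strain with C2 and C3. The barrier was therefore pictured as only a little under that of the parent ring. The twist-boat, in the forecaster's view, kept most of the relief, which placed the end point well under the parent value. The distant alkyne and carboxylic acid were set aside as playing no real part, though the thiophene and lactam carbonyl were allowed to adjust their rotation slightly.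

A: What came out of the calculation?

B: Numbers mean gas-phase electronic energy, measured from the first minimum. The path crosses a saddle point 9.4 kcal/mol above the start. The barrier belongs to one initial conformer. The guess for the barrier, 9.5 kcal/mol, turned out 0.1 kcal/mol too high.

A: And the end of the path?

B: The second minimum sits 6.7 kcal/mol above the first. The guess for end minus start, 3.8 kcal/mol, turned out 2.9 kcal/mol too low. The twist-boat faces a barrier of 2.7 kcal/mol for the way back.

A: How far does the ring travel?

B: The total pucker of the ring reads 0.59 Å in the transition structure, against 0.57 Å in the chair and 0.77 Å in the twist-boat. The potential imitates ωB97M-V in def2-TZVPD.

A: Does the path reach the other chair?

B: The opposite chair lies beyond this step and was left out.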